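Each reactant carries a cyanomethyl group on a reacting atom: in `N#CC[C:5]#[N+:2][S-:7]` this group stands on C5, and in `N#CC[N:1]=[CH2:8]` it stands on N1. The reaction as drawn is `N#CC[C:5]#[N+:2][S-:7].N#CC[N:1]=[CH2:8]>>N#CC[C:5]1=[N:2][S:7][CH2:8][N:1]1CC#N`. As drawn, from left to right, this step is a 1,3-dipolar cycloaddition of a nitrile sulfide to an imine. In the nitrile sulfide, C5 is triply bonded to N2, which bears a formal positive charge, and S7 is a terminal atom with a formal negative charge. In the imine, N1 is doubly bonded to C8, a methylene end with two hydrogens. The product `N#CC[C:5]1=[N:2][S:7][CH2:8][N:1]1CC#N` is a single five-membered ring of one sulfur, two nitrogen and two carbon atoms, and it has no formal charges. Two bonds are new on the product side: C5-N1 joins the nitrile carbon to the imine nitrogen, and S7-C8 joins the sulfur to the methylene carbon. No connection between two atoms is gone. The N1-C8 double bond drops to a single bond, and C5-N2, triple in the reactant, stands as a double bond in the product. S7 has two neighbours in the ring, N2 and C8, and C5 has three, N1, N2 and the methylene carbon of its cyanomethyl group.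

The two levels differ in how the energy is computed, not in the structures: the geometries are those of B3LYP-D3(BJ)/def2-SVP; all energies are electronic energies in the gas phase; a reaction energy is the difference between the separate, relaxed molecules of the two sides. At M06-2X/def2-TZVP this step's reaction energy is -51.5 kcal/mol; at ωB97M-V/def2-TZVP it is -55.8 kcal/mol, a shift of -4.3 kcal/mol. Over 69 counted steps of this class, shifts run from -5.3 kcal/mol to -3.7 kcal/mol in eight cases of ten, with a median of -4.5 kcal/mol; this step is among those counted and lies inside that span. With a further step of this class in hand, take 4.5 kcal/mol off its reaction energy at M06-2X/def2-TZVP to estimate the one at ωB97M-V/def2-TZVP, usually to within 0.8 kcal/mol, that span's farthest reach from its median; the margin is on the shift between the two levels alone, not on how accurate either level is. This step by the rule: -51.5 kcal/mol less 4.5 kcal/mol comes to -56.0 kcal/mol, against -55.8 kcal/mol at ωB97M-V/def2-TZVP, 0.2 kcal/mol away, inside the margin.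

How often such an estimate holds was counted on some computed cases of the class; for further cases it may hold less often.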